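`C[C:7](=[CH2:6])[CH-:3][N+:5](C)=[CH2:4]>>C[C:7]1=[CH:3][N:5](C)[CH2:4][CH2:6]1`

`CC(C)(C)O[C:7](=[CH2:6])[CH-:3][N+:5](C)=[CH2:4]>>CC(C)(C)O[C:7]1=[CH:3][N:5](C)[CH2:4][CH2:6]1`

The two reactions shown share their class: either one, taken from left to right as drawn, is a 1,5-electrocyclisation of a C-vinyl azomethine ylide.

One thing separates the two structures: the group on C7, a methyl group in the methyl member and a tert-butoxy group, attached through its oxygen, in the tert-butoxy member. The left-hand side of each member is an open chain carrying two formal charges, minus on C3 and plus on N5. N5 has a double bond to C4, C7 has a double bond to C6, and C3 is joined to both N5 and C7. The right-hand side of each member is a neutral five-membered ring. For both members the drawing changes in the same bonds. C4-C6 is the new bond, the one that closes the ring. No bond is lost outright: N5-C4 drops to a single bond, C7-C6 drops to a single bond, and C3-C7 rises to a double bond. The formal charges on C3 and N5 are gone. The changed group is bonded directly to C7 on both sides, and C7 is an atom whose bonds change; N5 and C4 lie further off.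

Structures are not part of the comparison: reactants and products are those of B3LYP-D3(BJ)/def2-SVP, and so are the harmonic frequencies; the four reaction energies are computed at B3LYP-D3(BJ)/def2-SVP for the gas phase; a reaction energy is, for both members, the difference between the reactant and the product, each at its lowest located minimum, left-hand side subtracted from right-hand side; reaction energies are ranked with their signs, the more negative being the lower, and not ranked at 1.0 kcal/mol or less apart; each free energy is that of ideal gases at 1 atm and 298.15 K. In electronic energy, -39.1 kcal/mol is computed as the reaction energy of the methyl member, -35.6 kcal/mol as that of the tert-butoxy member; the difference comes to 3.5 kcal/mol, and the lower value belongs to the methyl member. The reaction energies in free energy are -36.2 kcal/mol (the methyl member) and -32.8 kcal/mol (the tert-butoxy member); the methyl member's reaction energy is the lower of the two, by 3.4 kcal/mol. On paper, the tert-butoxy member's reaction forwards and the methyl member's backwards add up to an exchange, whose energy is the tert-butoxy member's reaction energy less the methyl member's. From electronic energy to free energy, +2.9 kcal/mol is the shift of the methyl member's reaction energy and +2.8 kcal/mol that of the tert-butoxy member's; the difference was +3.5 kcal/mol and becomes +3.4 kcal/mol: a change of 0.1 kcal/mol. The count for this class covers 122 pairs built from 78 reactions: one reaction energy shifts by 2.7 kcal/mol and a pair's difference by 0.3 kcal/mol (median sizes); in eight pairs out of ten the difference changes by 0.9 kcal/mol at most; ranking is possible in electronic energy for 107 pairs: in free energy the ranking comes out the same in 100, opposite in none, too close to call in 7; this pair is part of that count. On a further pair from this class, the difference in electronic energy serves as the estimate in free energy, to within 0.9 kcal/mol eight times out of ten; the lower member stays the lower in 100 of 107 pairs that can be ranked; single reaction energies are shifted at least twice as much, 2.7 kcal/mol against 0.3 kcal/mol in the median; the counts compare one setting with the other and give no verdict on the harmonic treatment. Carried over unchanged, this pair's difference would be off by 0.1 kcal/mol, within the 0.9 kcal/mol allowed; and the methyl member keeps the lower reaction energy from electronic energy to free energy.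

How often such an estimate holds was counted on some computed cases of the class; for further cases it may hold less often.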